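The same two molecules stand at the start of both paths: `COC(=O)[C:2](C)=[N+:8]=[N-:5]` and `C[C:3]#[C:1]c1ccco1`. The molecule with the two nitrogens carries a methyl group and the ester group on C2. C2 is doubly bonded to N8, and N8 is doubly bonded to the terminal N5, with a positive formal charge on N8 and a negative one on N5. The other molecule has the triple bond C1-C3, with a furan ring on C1 and a methyl group on C3. Each end of the chain of C2, N8 and N5 must bond to one end of the triple bond, and a five-membered ring closes. What differs between the paths is which end goes to which.

Path 2 runs as `COC(=O)[C:2](C)=[N+:8]=[N-:5].C[C:3]#[C:1]c1ccco1>>COC(=O)[C@@:2]1(C)[N:8]=[N:5][C:3](C)=[C:1]1c1ccco1`. C2 bonds to C1 and N5 bonds to C3. In the ring so made, the furan-bearing C1 stands next to C2, and the methyl-bearing C3 stands next to N5. Path 1 runs as `COC(=O)[C:2](C)=[N+:8]=[N-:5].C[C:3]#[C:1]c1ccco1>>COC(=O)[C@:2]1(C)[N:8]=[N:5][C:1](c2ccco2)=[C:3]1C`. Here C2 bonds to C3 and N5 bonds to C1, with the furan-bearing C1 next to N5 and the methyl-bearing C3 next to C2. On each path two bonds form. C2-N8 drops to a single bond, and the triple bond C1-C3 becomes a double bond in the drawn ring. Three questions are open. How far have the new bonds come at each transition state? How high is each barrier? Can the two paths be told apart by their barriers?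

Start with path 2. Its reacting atoms form a ring of five atoms at the transition state, and the carbonyl group on C2 is s-trans, its oxygen on the side of its bond to C2 away from the double bond C2-N8. The optimised structure has lengths of 2.32 Å for C2-C1 and 2.13 Å for N5-C3 at the transition state of path 2. Distance is one measure of a new bond, and its order is another. Bond orders are Wiberg bond orders in the IAO basis, at B3LYP-D3(BJ)/def2-SVP. On this measure, C2-C1 stands at 27% of its change in bond order at the transition state of path 2, and N5-C3 stands at 30% of its change in bond order.

Path 1 has a ring of five reacting atoms as well, and its carbonyl group on C2 is also s-trans. Its saddle point shows lengths of 2.27 Å for C2-C3 and 2.24 Å for N5-C1 at the transition state of path 1. In terms of bond order, C2-C3 stands at 30% of its change in bond order, and N5-C1 stands at 26% of its change in bond order.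

With both geometries in hand, the next question is how high each barrier stands. The setting, unless another is named: electronic energy, ωB97M-V/def2-TZVP//B3LYP-D3(BJ)/def2-SVP, the gas phase, with a barrier measured from the separated molecules. In the calculation, the barrier in electronic energy above the separated molecules at ωB97M-V/def2-TZVP//B3LYP-D3(BJ)/def2-SVP in the gas phase on path 2, 18.5 kcal/mol, and that on path 1, 18.8 kcal/mol, are about the same.

Can the two paths be told apart by these barriers? Set side by side, the barrier in electronic energy above the separated molecules at ωB97M-V/def2-TZVP//B3LYP-D3(BJ)/def2-SVP in the gas phase of path 1 and that of path 2 lie 0.3 kcal/mol apart, which counts as about the same. Path 2 and path 1 lie too close to name a winner.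

Where do the two saddle points stand between the starting molecules and the rings? The transition state is early in both paths.

Now the other end of each path, the two drawn rings, which carry the furan ring and the methyl group on opposite carbons. How do their energies compare? The reaction energy in electronic energy between the separate, relaxed molecules of the two sides at ωB97M-V/def2-TZVP//B3LYP-D3(BJ)/def2-SVP in the gas phase on path 2, -52.5 kcal/mol, is lower than that on path 1, -50.0 kcal/mol.

One question remains: what do the two barriers look like when the energies come from the method that shaped the geometries? With that method, the barrier in electronic energy above the separated molecules at B3LYP-D3(BJ)/def2-SVP in the gas phase on path 2, 14.6 kcal/mol, and that on path 1, 14.9 kcal/mol, are about the same.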